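`C[C:1]1(C)[CH2:8][C:6](=O)[N:5]1c1ccncc1`

Student: What does swapping the 4-pyridyl group on N5 for a 2-fluorophenyl group do to the barrier of this ring cleavage, and what do the two transition states look like?

Tutor: Start with the structures. The 4-pyridyl member reacts as `C[C:1]1(C)[CH2:8][C:6](=O)[N:5]1c1ccncc1>>C[C:1](C)=[CH2:8].O=[C:6]=[N:5]c1ccncc1`, and the 2-fluorophenyl member starts from `C[C:1]1(C)[CH2:8][C:6](=O)[N:5]1c1ccccc1F`. Each drawing shows a four-membered ring of one nitrogen and three carbons. N5 is the ring nitrogen, C6 carries the carbonyl oxygen, C1 carries two methyl groups, and C8 is the ring methylene. Two ring bonds break, C8-C6 and C1-N5, and the ring falls apart into two molecules. C1 and C8 leave as an alkene, and C8-C1 rises to a double bond. N5 and C6 stay joined, and N5-C6 rises to a double bond.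

The one change sits on N5 itself, an atom that loses a bond. That leaves three questions open. How high is each barrier? Does C1-N5, the bond on the changed atom, differ between the two transition states? And what about C8-C6, whose atom C6 is bonded to N5?

Take the energies now: unless something else is named, barriers are counted from the reactant at its lowest located minimum and given in electronic energy, in the gas phase, at ωB97M-V/def2-TZVP//B3LYP-D3(BJ)/def2-SVP. For the barrier itself, from the 4-pyridyl member to the 2-fluorophenyl member the barrier in electronic energy above the reactant at its lowest located minimum at ωB97M-V/def2-TZVP//B3LYP-D3(BJ)/def2-SVP in the gas phase goes down by 1.9 kcal/mol, from 50.4 kcal/mol to 48.5 kcal/mol.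

Now the transition states, one bond at a time. For what comes next, by bond order is meant the Wiberg bond order in the IAO basis, at B3LYP-D3(BJ)/def2-SVP. The group stands on N5. The bond to ask about next is C1-N5. In the optimised structures, C1-N5 at the transition state of the 4-pyridyl member, 2.43 Å, is longer than that bond at the transition state of the 2-fluorophenyl member, 2.39 Å. Then C8-C6: the 4-pyridyl member shows 1.83 Å for C8-C6 and 2.43 Å for C1-N5 at the transition state of the 4-pyridyl member, and the 2-fluorophenyl member shows 1.85 Å for C8-C6 and 2.39 Å for C1-N5 at the transition state of the 2-fluorophenyl member. Set side by side, the two members are about the same in the C8-C6 distance, the share of its change in bond order that C8-C6 has made and the share of its change in bond order that C1-N5 has made, all at the transition state.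

Which of the two breaking bonds has come further in each member? C1-N5 is further along than C8-C6 at the transition state of the 4-pyridyl member, and C1-N5 is further along than C8-C6 at the transition state of the 2-fluorophenyl member. Along the path as a whole, the transition state is late in both members.

Where does the step end? The reaction energy in electronic energy between the separate, relaxed molecules of the two sides at ωB97M-V/def2-TZVP//B3LYP-D3(BJ)/def2-SVP in the gas phase for the 4-pyridyl member, 21.8 kcal/mol, is higher than that for the 2-fluorophenyl member, 18.6 kcal/mol.

And how does the pair look with the energies of the geometry optimisation? The barrier in electronic energy above the reactant at its lowest located minimum at B3LYP-D3(BJ)/def2-SVP in the gas phase for the 2-fluorophenyl member, 46.1 kcal/mol, is lower than that for the 4-pyridyl member, 47.4 kcal/mol.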